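`C=[N:9][C:7](N)(O)[CH2:1][OH:3]`

A ring of four reacting atoms, C1, O3, C7 and N9, carries the bond changes of the step `C=[N:9][C:7](N)(O)[CH2:1][OH:3]>>C=[N:9][CH2:1][C:7](N)(O)[OH:3]` at its saddle point. A carbon-nitrogen bond forms, a carbon-oxygen bond forms, a carbon-nitrogen bond breaks and a carbon-oxygen bond breaks: this step and the other members of its class, steps that start from one molecule, taken from two public data sets and computed anew, share this pattern of bonds. The class takes in which changing bonds share an atom and leaves out all else in a structure; in size the members go up to 9 non-hydrogen atoms. The reactant `C=[N:9][C:7](N)(O)[CH2:1][OH:3]` is one uncharged open-chain molecule, and two of its carbons, C1 and C7, are joined by a single bond. C7 has four neighbours, all held by single bonds: C1, N9, the nitrogen of an amino group and the oxygen of a hydroxyl group. It bears no hydrogen. C1 is a methylene carbon with two hydrogens, and its other neighbour is O3, the oxygen of a second hydroxyl group, which bears one hydrogen. N9 has two neighbours and no hydrogen: a single bond links it to C7, and a double bond links it to a terminal methylene carbon. O3 and N9 therefore stand on adjacent carbons. At C1, the bond C1-O3 breaks and the new bond C1-N9 forms. At C7, the bond C7-N9 breaks and the new bond C7-O3 forms. Each of the two bonds lost and each of the two bonds gained is a single bond as drawn. In the product `C=[N:9][CH2:1][C:7](N)(O)[OH:3]`, C7 now bears three heteroatoms, the amino nitrogen and two hydroxyl oxygens, and C1 bears N9 in place of O3. In this class one molecule passes through the saddle point; level, geometries and harmonic frequencies: B3LYP-D3(BJ)/def2-SVP; an ideal gas, 298.15 K, 1 atm; barriers count from the minimum at the reactant end of the path. The Gibbs free energy of activation is the electronic barrier plus the changes in zero-point energy and thermal enthalpy, plus the entropy term, which is minus the temperature times the change in entropy. This step's barrier is 83.9 kcal/mol in electronic energy and 78.4 kcal/mol in free energy: a correction of -5.5 kcal/mol. Taken alone the entropy term amounts to -1.7 kcal/mol; with one molecule, translation is kept and rotation nearly so, and what changes is vibration. Over 104 counted steps of the class: a median correction of -4.1 kcal/mol, -5.5 kcal/mol to -2.4 kcal/mol for four in five; this step's correction lies at the lower end of that range. Taking 4.1 kcal/mol off the electronic barrier of each of these steps gave the one in free energy to within 1.7 kcal/mol in at least four cases in five: the margin to keep. What the median correction gives here, 79.8 kcal/mol, misses the computed 78.4 kcal/mol by 1.4 kcal/mol: inside the margin.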